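I start with the ring of six reacting atoms at the saddle point, and I read it off the step as drawn: `O=C[C:8]([CH:7]=[CH2:1])=[CH2:5].C/[N:9]=[CH:2]/C1CC1>>C[N:9]1[CH2:1][CH:7]=[C:8](C=O)[CH2:5][C@H:2]1C1CC1`. Its atoms are C1, C7, C8, C5, C2 and N9. As drawn, from left to right, this step is a hetero-Diels-Alder reaction of a diene with a heterodienophile.

C1 and C5 are the two methylene ends of the diene. C7 and C8 are its inner carbons, and C8 carries the formyl group. C2 and N9 are the double-bonded pair of the heterodienophile: C2 carries the cyclopropyl group, N9 the methyl group. Two bonds form: C5-C2 and C1-N9. C2-N9 drops to a single bond. C5-C8 drops to a single bond, and so does C7-C1. C8-C7 rises to a double bond. The transition state is exo, with cyclopropyl as the reference group.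

I need a geometry for that saddle point. I take the one optimised at B3LYP-D3(BJ)/def2-SVP in the gas phase, along with the minima on both sides. Every other level here is a single point on those geometries. Now the open questions. How high is the barrier at each level? How far apart do the levels put it?

What follows is electronic energy at B3LYP-D3(BJ)/def2-SVP in the gas phase, with each barrier counted from the separated molecules, wherever nothing else is named. I begin at the geometry's own level, and the calculation gives a barrier of 16.4 kcal/mol above the separated molecules, in electronic energy at B3LYP-D3(BJ)/def2-SVP in the gas phase. Next comes a barrier of 26.2 kcal/mol above the separated molecules, in electronic energy at B3LYP/def2-SVP//B3LYP-D3(BJ)/def2-SVP in the gas phase. I commit to that and take the last level, which carries a barrier of 21.0 kcal/mol above the separated molecules, in electronic energy at M06-2X/def2-TZVP//B3LYP-D3(BJ)/def2-SVP in the gas phase.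

Now the two sides of the step. What lies between the relaxed molecules? I start at the geometry's own level again, with a reaction energy of -36.7 kcal/mol between the separate, relaxed molecules of the two sides, in electronic energy at B3LYP-D3(BJ)/def2-SVP in the gas phase. I write down a reaction energy of -27.9 kcal/mol between the separate, relaxed molecules of the two sides, in electronic energy at B3LYP/def2-SVP//B3LYP-D3(BJ)/def2-SVP in the gas phase next. The last level completes the set with a reaction energy of -36.4 kcal/mol between the separate, relaxed molecules of the two sides, in electronic energy at M06-2X/def2-TZVP//B3LYP-D3(BJ)/def2-SVP in the gas phase.

Only now do I set the levels against the geometry's own one. What does the dispersion term do to the barrier? At B3LYP-D3(BJ)/def2-SVP, in electronic energy, the D3(BJ) dispersion term lowers the barrier, counted from the separated molecules, by 9.8 kcal/mol. One level remains. From B3LYP-D3(BJ)/def2-SVP to M06-2X/def2-TZVP//B3LYP-D3(BJ)/def2-SVP the barrier, counted from the separated molecules, rises by 4.6 kcal/mol; both barriers are in electronic energy in the gas phase.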